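`C/[N:9]=[C:3](\c1ccco1)[O:8][C:4](C)=O`

A methyl group sits on N9, and a furan ring, joined through the ring carbon next to its oxygen, sits on C3 in the reaction `C/[N:9]=[C:3](\c1ccco1)[O:8][C:4](C)=O>>C[N:9]([C:3](c1ccco1)=[O:8])[C:4](C)=O`. The step drawn here, read from left to right, is a Mumm rearrangement. The reactant is one neutral molecule, and the product is an isomer of it. C3 is one end of a carbon-nitrogen double bond, C3-N9, and its three neighbours are N9, O8 and the furan ring. O8 has a second bond, to C4. C4 is the carbonyl carbon of an acetyl group: besides O8 it bears a methyl group and a doubly bonded oxygen of its own. O8 therefore links two carbons, each doubly bonded to a heteroatom: C3 to N9, and C4 to its carbonyl oxygen. N9 has two neighbours as drawn, C3 and its methyl group, and no bond to C4; along the chain through O8 and C3, C4 stands three bonds from N9. Four bonds change between the labelled atoms. N9-C4 forms. O8-C4 breaks. C3-O8 rises to a double bond, and C3-N9 drops to a single bond. The acetyl group thus passes from O8 to N9 in the same step. In the product, N9 bears three carbons: its methyl group, C3 and C4. C3 is now a carbonyl carbon with O8 as its oxygen, and two carbonyl groups share N9. On geometries from B3LYP-D3(BJ)/def2-SVP throughout: electronic energies in the gas phase, with barriers from the reactant at its lowest located minimum. The barrier of this step: 17.5 kcal/mol at B3LYP-D3(BJ)/def2-SVP; 17.8 kcal/mol at B3LYP-D3(BJ)/def2-TZVP; the move, +0.3 kcal/mol. The class's own record, 52 steps computed alike: a median move of 0.0 kcal/mol, eight of ten from -0.5 kcal/mol to +0.5 kcal/mol: this step lies inside that span. Between B3LYP-D3(BJ)/def2-SVP and B3LYP-D3(BJ)/def2-TZVP the class's median move is small, 0.0 kcal/mol: on a next step of this class computed alike it is the allowance that counts: 0.5 kcal/mol around the barrier at B3LYP-D3(BJ)/def2-SVP with the median added, as in eight of ten or more of these steps. This step's own sum, 17.5 kcal/mol, misses its barrier at B3LYP-D3(BJ)/def2-TZVP by 0.3 kcal/mol: within the allowance; taken as it is, the barrier at B3LYP-D3(BJ)/def2-SVP misses that at B3LYP-D3(BJ)/def2-TZVP by 0.3 kcal/mol; this step is one of the 52 steps counted.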